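`c1csc([C:4]#[N+:1][O-:8])c1.C[C:2](Cl)=[CH2:3]`

How far does the barrier of this step differ from one level of theory to the next?

The ring in which the bonds change is a good place to begin: at the saddle point the reacting atoms C4, N1, O8, C3 and C2 form a ring of five atoms, and the step as drawn is `c1csc([C:4]#[N+:1][O-:8])c1.C[C:2](Cl)=[CH2:3]>>C[C@@:2]1(Cl)[C:4](c2cccs2)=[N:1][O:8][CH2:3]1`. As drawn, from left to right, this step is a 1,3-dipolar cycloaddition of a nitrile oxide to an alkene.

Read the two partners from their labels. In the first, C4 carries the thiophene ring and is joined to N1, and N1 is joined to O8, with a positive formal charge on N1 and a negative one on O8. In the second, C2 carries a chlorine atom and a methyl group, and C3 is the methylene end. C4-C2 forms and O8-C3 forms, so the two partners close into one ring, which has five atoms in the product as drawn. C2-C3 drops to a single bond. C4-N1 is drawn triple on the left and double on the right.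

The saddle point and the minima on both sides were optimised at B3LYP-D3(BJ)/def2-SVP, and every other level here is a single point on those same geometries. That leaves three questions open. How high is the barrier for the structures as optimised? What does going to each other level do to it? And what becomes of the reaction energy? Unless something else is named, barriers are counted from the separated molecules and given in electronic energy, in the gas phase, at B3LYP-D3(BJ)/def2-SVP.

Let us take the shifts before the barriers themselves, one level at a time. The first level to visit has a new basis set and nothing else new. In electronic energy in the gas phase, the change from B3LYP-D3(BJ)/def2-SVP to B3LYP-D3(BJ)/def2-TZVP//B3LYP-D3(BJ)/def2-SVP raises the barrier, counted from the separated molecules, by 3.1 kcal/mol. The second has a new basis set as well, and it carries no dispersion term. In electronic energy in the gas phase, the change from B3LYP-D3(BJ)/def2-SVP to B3LYP/6-31G(d)//B3LYP-D3(BJ)/def2-SVP raises the barrier, counted from the separated molecules, by 7.5 kcal/mol. The third brings a different functional with a further basis set. In electronic energy in the gas phase, the change from B3LYP-D3(BJ)/def2-SVP to ωB97X-D/6-311+G(d,p)//B3LYP-D3(BJ)/def2-SVP raises the barrier, counted from the separated molecules, by 5.1 kcal/mol.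

Now the barriers, in the same order of levels. For the structures as optimised, the calculation arrives at an 11.7 kcal/mol barrier above the separated molecules, in electronic energy at B3LYP-D3(BJ)/def2-SVP in the gas phase. The first of the other levels gives a 14.8 kcal/mol barrier above the separated molecules, in electronic energy at B3LYP-D3(BJ)/def2-TZVP//B3LYP-D3(BJ)/def2-SVP in the gas phase. The second gives a 19.2 kcal/mol barrier above the separated molecules, in electronic energy at B3LYP/6-31G(d)//B3LYP-D3(BJ)/def2-SVP in the gas phase. The third gives a 16.8 kcal/mol barrier above the separated molecules, in electronic energy at ωB97X-D/6-311+G(d,p)//B3LYP-D3(BJ)/def2-SVP in the gas phase.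

The reaction energies come next, again in that order, for the step that ends at the closed ring. For the structures as optimised, the calculation has a reaction energy of -41.0 kcal/mol between the separate, relaxed molecules of the two sides, in electronic energy at B3LYP-D3(BJ)/def2-SVP in the gas phase. The first of the other levels has a reaction energy of -36.3 kcal/mol between the separate, relaxed molecules of the two sides, in electronic energy at B3LYP-D3(BJ)/def2-TZVP//B3LYP-D3(BJ)/def2-SVP in the gas phase. The second has a reaction energy of -36.3 kcal/mol between the separate, relaxed molecules of the two sides, in electronic energy at B3LYP/6-31G(d)//B3LYP-D3(BJ)/def2-SVP in the gas phase. The third has a reaction energy of -44.5 kcal/mol between the separate, relaxed molecules of the two sides, in electronic energy at ωB97X-D/6-311+G(d,p)//B3LYP-D3(BJ)/def2-SVP in the gas phase.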